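`CC(C)/[CH:7]=[S+:6]/[O-:8].C/[CH:1]=[CH:3]/C`

Five atoms make up the ring in which the bonds change: C7, S6, O8, C3 and C1. Here is the reaction as drawn: `CC(C)/[CH:7]=[S+:6]/[O-:8].C/[CH:1]=[CH:3]/C>>CC(C)[C@@H:7]1[S:6][O:8][C@@H:3](C)[C@@H:1]1C`. As drawn, from left to right, this step is a 1,3-dipolar cycloaddition of a sulfine (a thiocarbonyl oxide) to an alkene.

The left-hand molecule has C7 carrying the isopropyl group and one hydrogen, with a double bond from C7 to S6. S6 holds the formal positive charge and also carries O8, which holds the formal negative one. In the right-hand molecule C1 and C3 are the two alkene carbons, joined by a double bond, each with one methyl group and one hydrogen. Worth keeping in mind: C7 and O8 are the two ends of the three-atom unit C7, S6, O8, and C1 and C3 are the two ends of the alkene.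

Reading across the arrow, two bonds form: C7-C1 and O8-C3. C7-S6 drops to a single bond, and C1-C3 drops to a single bond. In the drawn product the formal charges are gone and the ring runs from C7 through S6, O8, C3 and C1 back to C7. S6 is bonded to C7 and O8 and to nothing else. C3 carries O8, C1 and its methyl group, and C1 carries C7, C3 and its methyl group. These are the atoms to watch along the path.

Conventions for everything below: barriers are counted from the complex of the two partners; unless something else is named they are given in electronic energy, in the gas phase, at B3LYP-D3(BJ)/def2-SVP. For the bonds, the charges are IAO charges and the bond orders are of Wiberg's kind, in the IAO basis.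

Start with the pairs C7 and C1, O8 and C3: 3% into the stretch of the path in which the bonds change, the electronic energy at B3LYP-D3(BJ)/def2-SVP in the gas phase stands at 7.4 kcal/mol above the complex of the two partners; C7-C1 is 2.69 Å long (bond order 0.06), O8-C3 is 2.64 Å long (0.06). The path runs in one stage.

Where does the transition state lie? The transition state comes at 45% of the stretch of the path in which the bonds change. How high is it? The climb comes out as a barrier in electronic energy above the complex of the two partners at B3LYP-D3(BJ)/def2-SVP in the gas phase that comes to 15.7 kcal/mol. Beside it stands a barrier in electronic energy above the complex of the two partners at ωB97M-V/def2-TZVP//B3LYP-D3(BJ)/def2-SVP in the gas phase that comes to 24.0 kcal/mol.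

And how far have the two forming bonds moved at that point? The two forming bonds have made 34% of their change in bond order at the transition state, on average: by that measure (under 40% early, over 60% late) it is early; where it lies on the way, in per cent of the stretch, is another measure.

Now C7 with C1 and O8 with C3 once more: 45% into the stretch of the path in which the bonds change, the electronic energy at B3LYP-D3(BJ)/def2-SVP in the gas phase stands at 15.7 kcal/mol above the complex of the two partners; C7-C1 is 2.21 Å long (bond order 0.39), O8-C3 is 2.23 Å long (0.29). At 45% of that stretch the path is not yet at its end: the energy there lies 51.4 kcal/mol above the minimum at the product end of the path. The step as a whole has a -35.7 kcal/mol reaction energy in electronic energy between the minima at the two ends of the path at B3LYP-D3(BJ)/def2-SVP in the gas phase. A basis as small as def2-SVP describes oxidised sulfur poorly. On the same geometries the more reliable ωB97M-V/def2-TZVP gives this step a reaction energy of -30.9 kcal/mol.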